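Which bonds have to be made and broken in `C[B:4](C)[CH2:1][C:9](c1cccc(F)c1)=[O:2]>>C[B:4](C)[O:2][C:9](c1cccc(F)c1)=[CH2:1]`?

The step drawn here, read from left to right, is a 1,3-shift of boron from carbon to oxygen in an alpha-boryl ketone.

The bond B4-O2 forms and the bond B4-C1 breaks. Two further bonds change their drawn order along with these: C1-C9 rises to a double bond, and C9-O2 drops to a single bond. All four changes lie among the four atoms B4, C1, C9 and O2.

What is the reactant at these atoms? It is a ketone with boron on the carbon next to the carbonyl group. C9 is the carbonyl carbon, with a double bond to O2 and single bonds to C1 and to a phenyl ring. C1 is a methylene carbon with two hydrogens, and it links C9 to B4. B4 has three carbon neighbours: C1 and two methyl groups. In the reactant O2 has C9 as its one neighbour.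

What stands beyond the reacting atoms? The phenyl ring carries one fluorine, meta to the ring carbon bonded to C9. The ring, its fluorine and the two methyl groups appear unchanged on both sides of the arrow, and no atom enters or leaves: reactant and product are isomers.

What is new in the product? O2 now bridges B4 and C9. B4 bears O2 and the two methyl groups, with no bond to C1. C1 is a terminal methylene end, joined to C9 by the double bond, and C9 still bears the phenyl ring.

Electronic energies in the gas phase, barriers from the reactant at its lowest located minimum; both levels on geometries from B3LYP-D3(BJ)/def2-SVP.

+1.6 kcal/mol: by so much this step's barrier moves from B3LYP-D3(BJ)/def2-SVP, 9.6 kcal/mol, to B3LYP-D3(BJ)/def2-TZVP, 11.2 kcal/mol.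

Its class, 50 steps computed alike, has a median of +1.4 kcal/mol for that change, with eight of ten from +0.7 kcal/mol to +1.7 kcal/mol: this step lies inside that span.

The barrier at B3LYP-D3(BJ)/def2-SVP with the class's median added came within 0.7 kcal/mol of the barrier at B3LYP-D3(BJ)/def2-TZVP in eight of ten or more of these steps: allow for as much on a next step of the class.

For this step the sum is 11.0 kcal/mol and the barrier at B3LYP-D3(BJ)/def2-TZVP 11.2 kcal/mol: 0.2 kcal/mol apart, within the allowance; with nothing added the two barriers lie 1.6 kcal/mol apart; this step is one of the 50 steps counted.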